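`CC(C)[C:7](/[CH:1]=[N:3]/C)=[C:4](C)[CH3:6]>>CC(C)/[C:7](=[CH:1]/[NH:3]C)[C:4](C)=[CH2:6]`

`C[Si](C)(C)[C:7](/[CH:1]=[N:3]/C)=[C:4](C)[CH3:6]>>C[Si](C)(C)/[C:7](=[CH:1]/[NH:3]C)[C:4](C)=[CH2:6]`

The two reactions shown share their class: either one, taken from left to right as drawn, is a [1,5] sigmatropic shift of hydrogen from a methyl group, cis to the imine carbon and facing the lone pair of nitrogen, to the nitrogen of a 1-azadiene, giving a dienamine.

Same in both: the named atoms and the bonds that change, for the isopropyl member and the trimethylsilyl member alike. Left-hand side: N3 carries a methyl group and is double-bonded to C1, C1 is joined to C7, C7 is double-bonded to C4, and C4 carries a methyl group as well as C6, a methyl carbon with its hydrogen H6. Right-hand side, a dienamine: N3 carries the former H6 beside its methyl group, and C6 is a methylene end on C4. The bond H6-N3 forms; the left-hand side lacks it. H6-C6 breaks. C6-C4 rises to a double bond, and so does C7-C1. C4-C7 drops to a single bond, and so does C1-N3. The one changed group is the substituent on C7: in the isopropyl member an isopropyl group, bonded through its central carbon; in the trimethylsilyl member a trimethylsilyl group, bonded through silicon. It stands on C7 on both sides. C7 is itself an atom whose bonds change. It is next to C1 and C4, and those atoms stand between it and N3 and C6.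

Either member's reaction energy is a difference between the reactant and the product, each at its lowest located minimum: right-hand side less left-hand side; neither the kind of energy nor the medium changes: each number is an electronic reaction energy in the gas phase; two reaction energies within 1.0 kcal/mol of each other are too close to call; otherwise the more negative one is named as the lower; at neither level is a structure relaxed again: reactants and products stand as optimised at B3LYP-D3(BJ)/def2-SVP.

At B3LYP-D3(BJ)/def2-SVP the reaction energy of the isopropyl member is 2.7 kcal/mol and that of the trimethylsilyl member -1.8 kcal/mol, so that the trimethylsilyl member lies 4.5 kcal/mol lower.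

For the reaction energy at B3LYP-D3(BJ)/def2-TZVP the calculation returns 2.6 kcal/mol for the isopropyl member and -1.5 kcal/mol for the trimethylsilyl member; the two differ by 4.1 kcal/mol, with the trimethylsilyl member the lower.

Run the trimethylsilyl member's reaction forwards and the isopropyl member's backwards, on paper: the energy of that exchange is the trimethylsilyl member's reaction energy less the isopropyl member's.

The step from B3LYP-D3(BJ)/def2-SVP to B3LYP-D3(BJ)/def2-TZVP changes the reaction energy of the isopropyl member by -0.1 kcal/mol and that of the trimethylsilyl member by +0.3 kcal/mol; that takes the difference from -4.5 kcal/mol to -4.1 kcal/mol: a change of 0.4 kcal/mol.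

In this class, where 57 pairs of 46 reactions are counted, the median shift of a reaction energy is 0.3 kcal/mol in size, the median change of a difference 0.2 kcal/mol; eight in ten differences change by 0.8 kcal/mol or less; for the 50 pairs that can be ranked at B3LYP-D3(BJ)/def2-SVP, the ranking at B3LYP-D3(BJ)/def2-TZVP is the same in 46, reversed in none and too close to call in 4; that count includes this pair.

For one more pair from the class, take the difference at B3LYP-D3(BJ)/def2-TZVP to be its value at B3LYP-D3(BJ)/def2-SVP: within 0.8 kcal/mol of that value eight times out of ten; of the 50 ranked pairs the ranking survives in 46; single reaction energies are shifted more, but less than twice as much: 0.3 kcal/mol against 0.2 kcal/mol in the median; the 0.8 kcal/mol reflects how the differences scatter, not how accurate either level is.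

This pair: a change of 0.4 kcal/mol in the difference, within the 0.8 kcal/mol that covers eight pairs in ten; the ranking is the same both times: the trimethylsilyl member lies lower at B3LYP-D3(BJ)/def2-SVP and at B3LYP-D3(BJ)/def2-TZVP.

How often such an estimate holds was counted on some computed cases of the class; for further cases it may hold less often.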